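What changes in this step, and what does its barrier say about a further step of the same class?

In `CC(C)(C)[C@H:7]([CH:1]=[CH2:6])[N+:5](C)(C)[O-:3]>>CC(C)(C)/[CH:7]=[CH:1]\[CH2:6][O:3][N:5](C)C`, C6-O3 has to be made and C7-N5 has to be broken. As drawn, from left to right, this step is a [2,3]-Meisenheimer rearrangement of an allylic amine oxide. The reactant is a neutral molecule with two formal charges. N5 carries the plus charge and bears two methyl groups, O3 and C7, while O3, bonded to N5 alone, carries the minus charge. C7 is a stereocentre: besides N5 it bears a hydrogen, a tert-butyl group and C1. C1 is the inner carbon of a vinyl group, and C6 is the methylene end of that group. The new bond joins O3 to this methylene end. C6-C1 drops to a single bond, and C1-C7 rises to a double bond. The product carries no formal charge, and O3 links N5 to C6. C6 is now a methylene carbon between O3 and C1. The product has no stereocentre: its stereochemistry lies in the C1-C7 double bond, drawn cis, with C6 and the tert-butyl group on the same side.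

Each barrier stands above the reactant at its lowest located minimum; nothing was optimised in a solvent model: the gas-phase geometries are kept, and the energy in such a model is computed on them as they are; every barrier here is an electronic energy at B3LYP-D3(BJ)/def2-SVP. From the gas phase to a conductor-like polarizable continuum model of toluene this step's barrier goes from 16.2 kcal/mol to 17.9 kcal/mol, a shift of +1.7 kcal/mol with the change of medium. With 45 steps of this class counted, the median of the shifts is +2.4 kcal/mol, and +1.0 kcal/mol to +3.2 kcal/mol is the span of eight in ten; this step, itself counted, lies within that span. With a further step of the class in view, the barrier in the gas phase plus 2.4 kcal/mol serves as the estimate of the one in the conductor-like model of toluene, in most cases within 1.4 kcal/mol (so far does the span reach from its median); the margin is on the shift alone, not on how true the continuum model is; at 1.4 kcal/mol the margin is over half of the median's 2.4 kcal/mol: the rule says which way the barrier shifts rather than how far. On the present step 16.2 kcal/mol plus 2.4 kcal/mol comes out at 18.6 kcal/mol; in the conductor-like model of toluene the calculation finds 17.9 kcal/mol; the gap, 0.7 kcal/mol, lies inside the margin; had nothing been added, 1.7 kcal/mol would lie between the two.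

How often such an estimate holds was counted on some computed cases of the class; for further cases it may hold less often.

B3LYP-D3(BJ)/def2-SVP puts this step's gas-phase barrier too low: on the same geometries ωB97M-V/def2-TZVP gives 26.8 kcal/mol.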